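Every bond stays in place on both sides of this step, and the start and the end share one drawing: `O=C(Nc1ccc(S(=O)(=O)[N:3]2[CH2:5][CH2:1][C:8]([CH3:4])([CH3:7])[CH2:2][CH2:6]2)cc1)c1ccc([N+](=O)[O-])s1`. The moving part is the ring C2-C6-N3-C5-C1-C8, with a pair of methyl groups, C4 and C7, on C8. The motion is a piperidine ring leaving its chair. The rest of the molecule, an aryl ring joined through an amide to a nitrothiophene, hangs from the sulfonyl group on N3. The source of both geometries and energies is OrbMol v2, a neural network potential. In the chair, C4 on C8 is axial and C7 on C8 is equatorial. The path starts from this chair, which need not be the lower one. The two minima are a chair and a twist-boat.

The forecaster, given only the drawing and the motion, took an ordinary saturated ring as the baseline, with C2, C6, C5 and C1 as plain methylene units, a crest where several ring bonds came near eclipsing, and a shallow well beyond it. The electron-withdrawing aryl sulfonyl group seemed to leave N3 only mildly pyramidal, and the forecaster reasoned that a flatter nitrogen tolerated the torsional changes at the crest more easily, with eclipsing about the carbon-nitrogen bonds costing little. At the far end of the ring, C4 appeared to suffer gauche and syn-axial contacts in the chair that the twisted form partly released, which destabilised the start a little. Yet the quaternary centre resisted torsional change and added gauche contacts of its own in the twisted form, so the forecaster judged the net gain modest. The nitrothiophene amide arm was taken as a spectator, with the sulfonyl group perhaps rotating a little to stay staggered against C5 and C6. The forecaster committed to a barrier a little below that of the all-carbon ring and an endpoint some way above the chair.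

Now we turn to the calculation. The measure is gas-phase electronic energy, from the starting form, except where stated. We read off a barrier of 7.5 kcal/mol in electronic energy. One starting conformer underlies the barrier. On the barrier in electronic energy the forecaster said 9.5 kcal/mol, which is 2.0 kcal/mol too high. The second minimum sits 4.1 kcal/mol above the first in electronic energy. The forecast of 5.0 kcal/mol for end minus start in electronic energy proved 0.9 kcal/mol too high. On the board we now add a barrier of 7.2 kcal/mol in free energy at 298 K, low modes after Grimme and a barrier of 3.4 kcal/mol in electronic energy for the way back. The free energy of the step at 298 K comes to 3.9 kcal/mol. The potential was built to copy ωB97M-V in def2-TZVPD. The ring's puckering amplitude reads 0.60 Å at the saddle point, against 0.53 Å in the chair and 0.76 Å in the twist-boat. The total of the bond angles around N3 reads 357° at the transition state, against about 355° in the chair and about 350° in the twist-boat. The opposite chair lies beyond this step and was left out.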